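You asked what happens in this step. Begin with the drawing: `[Pd+:4]<-1<-2(<-[CH2:1]=[CH:3]2C#N)(<-[P:2](C)(C)CCC[P:6]1(C)C)[c:5]1cc(c(cc1)N1C(=S)N(CC1=O)CCC(OC)=O)C>>[Pd+:4]<-1<-2(<-[P:6](C)(CCC[P:2]1(C)C)C)[C@H:3]([CH2:1][c:5]21cc(c(cc1)N1C(=O)CN(CCC(OC)=O)C1=S)C)C#N`. Start at the methyl ester on the far end and walk along its two-carbon chain to a nitrogen of the five-membered ring, which also holds a thione and an amide carbonyl. The other nitrogen of that ring sits on a benzene ring with a methyl group next door, and the benzene carbon C5 carries Pd4. The step is the shift of an aryl carbon from cationic palladium to a bound alkene. In the starting complex Pd4 holds bis(dimethylphosphino)propane, and the metal also holds the alkene C3-C1, with a nitrile on C3. The neural network potential OrbMol v2 yielded both energies and geometries. Which atoms change partners? In the drawing C5-C1 forms while Pd4-C1 breaks and Pd4-C5 loosens. The end of the drawing has C3 on Pd4, still with its nitrile, and C1 between C3 and C5. What charge does the system carry? The whole is a singly charged cation, treated without a counterion. Which atoms sit opposite each other on the metal? On Pd4, C5 lies opposite P2 at the start and C3 opposite P6 at the end; forms with the ligands rearranged were left out. Does the alkene need a turn first? The alkene starts in the plane of the other ligands, so no turn from an upright form is in the barrier. Where does C5 finish? At the end C5 still fills a site on Pd4, and the drawing gives this looser hold as an arrow. Now the shape at the three points, with the new bond first. C5-C1 goes from 2.57 Å at the start to 2.08 Å in the transition state and to 1.52 Å at the end. Next come the bonds that the metal gives up. Pd4-C5 goes from 2.06 Å at the start to 2.14 Å at the saddle point. At the start Pd4-C1 is 2.37 Å, at the transition state 2.30 Å, at the end 2.73 Å. Then read the alkene and its new hold on the metal. C3-C1 is 1.42 Å at the saddle point, against 1.36 Å at the start and 1.53 Å at the end. Pd4-C3 moves from 2.15 Å in the transition structure to 2.08 Å at the end. Last come the two phosphorus atoms. At the transition state Pd4-P2 comes to 2.31 Å; it is 2.39 Å at the start and 2.24 Å at the end. Pd4-P6 goes from 2.29 Å at the start to 2.32 Å at the saddle point and to 2.36 Å at the end. OrbMol v2 aims to copy ωB97M-V/def2-TZVPD, and a small network trained at this level on like steps corrected its electronic energies. Now for the energies. The measure is gas-phase electronic energy, from the first minimum, unless noted. The path crosses a saddle point 3.1 kcal/mol above the start in electronic energy. The second minimum sits 27.9 kcal/mol below the first in electronic energy. The thermal terms stem from the potential without the correction. With those terms the path carries a barrier that comes to 3.8 kcal/mol in free energy (298 K, one atmosphere, low modes after Grimme). One starting conformer underlies the barrier. The free energy of the step at 298 K comes to -26.0 kcal/mol. The earlier and later steps of the cycle were not computed.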